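`C[C@H:6](N)[CH2:5][C:1](=O)O`

A ring of four atoms, C1, C5, C6 and H6, is where the bonds change at the saddle point of this reaction: `C[C@H:6](N)[CH2:5][C:1](=O)O>>C[C:6](N)=[CH2:5].O=[CH:1]O`. In this step a carbon-hydrogen bond forms, a carbon-carbon bond breaks, a carbon-hydrogen bond breaks and a carbon-carbon single bond becomes a double bond; the steps of its class, steps that start from one molecule, taken from two public data sets and computed anew, all share this pattern of bonds between the same elements. Of a structure only the changing bonds, and which of them have an atom in common, decide on membership; 10 non-hydrogen atoms is the largest member's size.

What is the reactant? It is a single molecule, an amino acid whose chain runs from a methyl group through C6 and C5 to C1.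

What sits at the reacting atoms? C6 is a stereocentre that bears the methyl group, the amino group, H6 and C5. C5 is a methylene group between C6 and C1. C1 is the carbon of the carboxylic acid group and bears its carbonyl oxygen and its hydroxyl group.

Which bonds change? C6-H6 breaks and C5-C1 breaks. C1-H6 forms, and C6-C5 rises to a double bond.

What is new in the two products? One is an enamine, with the amino and methyl groups on C6 and a methylene end at C5. The other is formic acid, in which C1 now bears the former H6 in place of C5.

One level throughout, B3LYP-D3(BJ)/def2-SVP, gas phase, geometries and harmonic frequencies included; in this class one molecule passes through the saddle point; each barrier is taken from the minimum at the reactant end of the path. To the electronic barrier is added the change in zero-point energy, the energy that a molecule's vibrations keep even at absolute zero.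

A correction of -3.9 kcal/mol leads from this step's barrier of 69.4 kcal/mol in electronic energy to 65.5 kcal/mol with zero-point energy. 270 steps of the class are counted: their median correction is -3.7 kcal/mol, and four of five run from -5.7 kcal/mol to -2.9 kcal/mol; this step's correction lies inside that range.

The rule to carry over: electronic barrier less 3.7 kcal/mol gives the barrier with zero-point energy, within 2.0 kcal/mol for at least four in five counted steps. 69.4 kcal/mol less 3.7 kcal/mol leaves 65.7 kcal/mol; computed: 65.5 kcal/mol; the gap, 0.2 kcal/mol, lies inside the margin.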